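`O=[C:3]1[CH:7]=[C:9](c2ccncc2)[C@@H:2]1F>>O=[C:3]=[CH:7]/[C:9](c1ccncc1)=[CH:2]\F`

`O=[C:3]1[CH:7]=[C:9](c2ccccn2)[C@@H:2]1F>>O=[C:3]=[CH:7]/[C:9](c1ccccn1)=[CH:2]\F`

The pair shown is made of two reactions of a single class: from left to right as drawn, an electrocyclic ring opening of a cyclobutenone to a vinylketene each time.

The single change between the two structures is the carbon of the pyridine ring that is bonded to C9: in the 4-pyridyl member it is the ring carbon opposite the nitrogen, in the 2-pyridyl member the ring carbon beside the nitrogen. On the left-hand side of each reaction stands a cyclobutenone, a four-membered carbocycle with a fluorine substituent. Its ring is made up of the carbonyl carbon C3, then C7, C9 and C2, with a double bond between C7 and C9 and the fluorine on C2. On the right-hand side stands an open chain, a vinylketene, with C3 at one end and C2 at the other. The C3-C2 bond breaks, and the ring is gone. C3-C7 rises to a double bond, C9-C2 rises to a double bond, and C7-C9 drops to a single bond. The pyridyl group sits on C9 on both sides, directly on an atom whose bonds change. Its nitrogen stands two bonds from C9 in the 2-pyridyl member and four bonds from C9 in the 4-pyridyl member.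

Lower means more negative or less positive, and a lower member is named only where the two differ by more than 1.0 kcal/mol; for both members the reaction energy is taken between the reactant and the product, each at its lowest located minimum, right-hand side less left-hand side; the same structures, those optimised in the gas phase, are used in both media; the four reaction energies are electronic energies, computed at B3LYP-D3(BJ)/def2-SVP.

In the gas phase the 4-pyridyl member shows a reaction energy of -3.7 kcal/mol, the 2-pyridyl member one of -4.8 kcal/mol; the two differ by 1.1 kcal/mol, with the 2-pyridyl member the lower.

The 4-pyridyl member's reaction energy in a conductor-like polarizable continuum model of acetonitrile amounts to -1.1 kcal/mol, the 2-pyridyl member's to -2.2 kcal/mol; the difference comes to 1.1 kcal/mol, and the lower value belongs to the 2-pyridyl member.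

On paper, the 2-pyridyl member's reaction forwards and the 4-pyridyl member's backwards add up to an exchange, whose energy is the 2-pyridyl member's reaction energy less the 4-pyridyl member's.

The step from the gas phase to the conductor-like model of acetonitrile changes the reaction energy of the 4-pyridyl member by +2.6 kcal/mol and that of the 2-pyridyl member by +2.6 kcal/mol: the difference stays at -1.1 kcal/mol, the same to the tenth.

The count for this class covers 275 pairs built from 256 reactions: a reaction energy shifts by 1.8 kcal/mol in the median, a difference by 0.5 kcal/mol (sizes only); eight in ten differences change by 1.0 kcal/mol at most; a lower member is named in the gas phase in 198 pairs; in the conductor-like model of acetonitrile that member stays lower in 184, gives way in none, and the call is too close in 14; this pair is part of that count.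

On a further pair from this class, no correction is applied: the difference in the gas phase is taken over in the conductor-like model of acetonitrile, and eight times out of ten that misses by 1.0 kcal/mol or less; in 184 of the 198 ranked pairs the lower member stays the same; one reaction energy alone shifts by 1.8 kcal/mol in the median, at least double the 0.5 kcal/mol of a difference; the 1.0 kcal/mol reflects how the differences scatter, not how accurate the continuum model is.

The rule holds exactly here: the difference is the same to the tenth at both settings; the 2-pyridyl member stays the lower member, in the gas phase and in the conductor-like model of acetonitrile.

How often such an estimate holds was counted on some computed cases of the class; for further cases it may hold less often.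

The gas-phase reaction energies are better taken from ωB97M-V/def2-TZVP, which on the same geometries gives -1.3 kcal/mol for the 4-pyridyl member and -0.6 kcal/mol for the 2-pyridyl member. By those values the two reaction energies are too close to rank. In acetonitrile, by the same solvent shifts as above, they become +1.3 kcal/mol for the 4-pyridyl member and +2.0 kcal/mol for the 2-pyridyl member, so there the two reaction energies are too close to rank. Whether the step for the 2-pyridyl member is uphill or downhill in acetonitrile therefore depends on the level.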